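What can be read off the drawing before any calculation is trusted? The ketene `O=[C:5]=[CH:4]Br` carries a bromine and a hydrogen on its terminal carbon C4, and its central carbon C5 is double-bonded to an oxygen. The aldehyde `CC(C)(C)OC[CH:8]=[O:2]` has its carbonyl carbon C8 double-bonded to O2, and C8 also bears a hydrogen and a methylene group that leads to a tert-butoxy group. The product `CC(C)(C)OC[C@H:8]1[O:2][C:5](=O)[C@H:4]1Br` holds a four-membered ring. That ring runs through C4, C5, O2 and C8, with the bromine still on C4, the tert-butoxymethyl chain still on C8, and the outer oxygen still on C5.

Two bonds form, C4-C8 and C5-O2. C4-C5 drops to a single bond, and C8-O2 drops to a single bond. What has to be known next is how these changes are spaced along the path, and what they cost.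

The forecaster reasoned that C5 would be strongly electrophilic and that the lone pair of O2 would attack it first. That attack should push electron density onto C4, which would then close onto C8. The forecaster expected the bromine on C4 to favour this ordering, with C5-O2 well ahead of C4-C8. The forecaster pictured a path in two stages under a single barrier. The forecaster concluded that the transition state would be central, with one bond largely made and the other hardly begun. The forecaster also thought that the bromine would lower the barrier somewhat.

A sceptic tests each of these claims separately, and two conventions have to be fixed before any figure means anything. The level is B3LYP-D3(BJ)/def2-SVP in the gas phase and the energies are given in electronic energy, unless something else is named; a barrier is counted from the complex of the two partners. Charges are IAO charges and bond orders are Wiberg bond orders in the IAO basis.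

Now the path itself. What stands between the two partners near the start of the stretch? The distances and bond orders of the two new contacts are the things to look at. At 2% of the stretch of the path in which the bonds change the electronic energy at B3LYP-D3(BJ)/def2-SVP in the gas phase is 11.2 kcal/mol above the complex of the two partners, with C4-C8 at 2.55 Å (bond order 0.05), C5-O2 at 2.27 Å (0.08).

Where along this stretch does the top of the climb lie? The transition state comes at 28% of the stretch of the path in which the bonds change. The blind forecast that the transition state would be central does not hold: judged by how far the bond changes have come, the transition state is early.

How high is that top, and does the answer depend on the level chosen? The calculation gives a barrier of 20.3 kcal/mol in electronic energy above the complex of the two partners at B3LYP-D3(BJ)/def2-SVP in the gas phase. Beside it stands a barrier of 22.7 kcal/mol in electronic energy above the complex of the two partners at ωB97M-V/def2-TZVP//B3LYP-D3(BJ)/def2-SVP in the gas phase. On the height, the blind forecast of 22.0 kcal/mol for the barrier in electronic energy above the complex of the two partners at B3LYP-D3(BJ)/def2-SVP in the gas phase lies 1.7 kcal/mol over the calculated value and counts as a hit.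

What do the atoms do beyond the top? The same two contacts deserve a second look further along the stretch. At 75% of the stretch of the path in which the bonds change the electronic energy at B3LYP-D3(BJ)/def2-SVP in the gas phase is 5.4 kcal/mol below the complex of the two partners, with C4-C8 at 1.65 Å (bond order 0.90), C5-O2 at 1.40 Å (0.94).

One question is still untested: in what sequence do the bonds change? The place to look is the point at which each one passes the middle of its change. C5-O2 reaches half of its change at 34% of the stretch of the path in which the bonds change, and C4-C8 reaches half of its change at 39% of that stretch. As for the sequence of the two bonds, the blind forecast that C5-O2 would change before C4-C8 along the path stays open: the calculation does not settle it.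

What, finally, is the shape of the whole path? The forecast that the path would run in two stages does not hold: along the path the bonds change in one stage.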